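`C[N+:6]([B-:1](F)(F)[CH2:2][C:7](c1ccc(Cl)cc1)=[CH2:4])=[CH2:5]`

The bond to be made is C4-C5 and the bond to be broken is C2-B1, in this step: `C[N+:6]([B-:1](F)(F)[CH2:2][C:7](c1ccc(Cl)cc1)=[CH2:4])=[CH2:5]>>C[N:6]([B:1](F)F)[CH2:5][CH2:4][C:7](c1ccc(Cl)cc1)=[CH2:2]`. The step drawn here, read from left to right, is a transfer of the allyl group from boron to the imine carbon within the adduct of an allylborane with an imine, over a ring of six, giving an aminoborane.

What sits at boron and nitrogen in the reactant? B1 holds four bonds: two to fluorine, one to the methylene carbon C2 and one to N6. It bears the formal negative charge. N6 bears the formal positive charge, and apart from B1 it carries a methyl group and a double bond to the methylene carbon C5.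

What sits on the carbon chain at boron? C2 is joined to C7, and C7 carries a para-chlorophenyl group and a double bond to the terminal methylene carbon C4. The allyl group of this step is thus C2, C7 and C4.

What becomes of the drawn double bonds? C4-C7 drops to a single bond and C7-C2 rises to a double bond. N6-C5 drops to a single bond.

What is new in the product? The product is `[CH2:2]=[C:7]([CH2:4][CH2:5][N:6](C)[B:1](F)F)c1ccc(Cl)cc1`. C5 is now a methylene group between N6 and C4, and C2 is now the terminal methylene carbon of the double bond to C7. B1 has three bonds, two to fluorine and one to N6, and neither B1 nor N6 carries a formal charge.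

What shape do the reacting atoms take at the saddle point? B1, C2, C7, C4, C5 and N6 form a ring of six atoms there, lying roughly as in the boat form of cyclohexane.

Counted from the reactant at its lowest located minimum: electronic energies, gas phase, geometries from B3LYP-D3(BJ)/def2-SVP throughout. From M06-2X/def2-TZVP to ωB97M-V/def2-TZVP this step's barrier goes from 15.8 kcal/mol to 16.5 kcal/mol: by +0.7 kcal/mol. In its class the 192 steps computed alike have a median move of +0.9 kcal/mol; between +0.5 kcal/mol and +1.2 kcal/mol fall eight of ten moves: this step lies inside that span. For a next step computed alike expect the barrier at ωB97M-V/def2-TZVP within 0.4 kcal/mol of its barrier at M06-2X/def2-TZVP plus the class's median: in eight of ten cases or more a counted step stayed within the allowance. If nothing is added, this step's barrier at M06-2X/def2-TZVP is 0.7 kcal/mol off the one at ωB97M-V/def2-TZVP; counting the median in, the sum is 16.7 kcal/mol, the distance 0.2 kcal/mol: within the allowance. The 192 steps counted include this step.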